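Which bonds does the step `C[C:10](C)=[CH:6]OC(F)(F)F.C[C:5](=[O:2])[O:7][OH:1]>>C[C:10]1(C)[C@H:6](OC(F)(F)F)[O:1]1.C[C:5]([OH:2])=[O:7]` make and break, and what stands at its reacting atoms?

As drawn, from left to right, this step is an epoxidation of an alkene by a peracid (the Prilezhaev reaction).

Three bonds are new on the product side: C10-O1, C6-O1 and H1-O2. Two are gone: O1-H1 and O1-O7. The reactant side holds two molecules. One is the alkene, with C10 and C6 as its two double-bonded carbons: C10 bears two methyl groups, and C6 bears a hydrogen and a trifluoromethoxy group, attached through its oxygen. The other is peracetic acid, in which C5 is the carbonyl carbon with O2 as its carbonyl oxygen, O7 is the inner peroxy oxygen, and O1 is the outer one, bearing H1. O1 is the oxygen atom that passes from the peracid to the alkene. H1 stays within the acid fragment, passing from O1 to O2. The product side also holds two molecules. One is the epoxide, a three-membered ring closed by O1 across C10 and C6. C10-C6 drops to a single bond. In this product C6 is a stereocentre, drawn as one configuration. The other product is acetic acid. C5-O2 drops to a single bond, which leaves O2 as the hydroxyl oxygen, and O7-C5 rises to a double bond, which makes O7 the carbonyl oxygen.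

Both reaction energies are differences between the separate, relaxed molecules of the two sides, product side less reactant side; geometries, harmonic frequencies and energies are all computed at B3LYP-D3(BJ)/def2-SVP in the gas phase; the class is one in which two molecules become two others. In electronic energy the reaction energy is -52.6 kcal/mol, with zero-point energy -51.5 kcal/mol: this step's correction comes to +1.1 kcal/mol. Zero-point energy is what vibrations hold even at absolute zero: the correction is the product side's zero-point energy less the reactant side's. Across all classes, over 2,071 computed steps in which two molecules become two others (none larger than 23 non-hydrogen atoms), the median correction is +1.2 kcal/mol, four in five from -0.2 kcal/mol to +1.8 kcal/mol; a step of an unknown class can go by this: add 1.2 kcal/mol to its electronic reaction energy, give or take 1.4 kcal/mol. A step run backwards has the opposite correction, though, so that estimate holds only for steps like those counted. Narrowed to this class (503 counted steps) the median correction is +1.4 kcal/mol and four in five fall between +1.0 kcal/mol and +1.7 kcal/mol; this step lies inside that range. To estimate the reaction energy with zero-point energy of a further step of this class, add 1.4 kcal/mol to its electronic reaction energy and allow 0.4 kcal/mol, that range's farthest reach from its median; it is the correction's spread that the margin measures: how accurate the reaction energy is at this level is another matter. Here the rule by the count of molecules yields -51.4 kcal/mol and the calculation -51.5 kcal/mol: a gap of 0.1 kcal/mol, inside that rule's margin of 1.4 kcal/mol. By the class's rule the estimate is -52.6 kcal/mol plus 1.4 kcal/mol, or -51.2 kcal/mol: a gap of 0.3 kcal/mol to the computed -51.5 kcal/mol, inside that rule's margin of 0.4 kcal/mol; of the two the rule by the count of molecules lands nearer.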